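Notes to self on the formyl shift in `N/[CH:7]=[CH:8]\N[C@H:6](O)[CH:3]=O`, going to `N[C@H](C=O)[C@H]1N[C@@H]1O`.

On seeing the structures, the forecaster thought of a skeletal rearrangement in which only the carbon framework is reorganised. What the drawing itself says: C3 is the aldehyde carbon and sits on C6, the carbon that also bears the hydroxyl group and the nitrogen. That nitrogen is bonded to C8, and C8 is doubly bonded to C7, which bears the amino group. In the step C6-C3 breaks, C3-C7 forms and C6-C8 forms. The product has a three-membered ring of C6, C8 and the nitrogen, with the aldehyde now on C7. No bond to hydrogen changes.

The forecaster reasoned that the alkene, with nitrogen at both ends, should be rich in electrons, and that C7 should be its nucleophilic end. It reasoned that C6 could tolerate shedding C3 with the help of its oxygen and nitrogen neighbours. The forecaster thought the carbonyl on C3 could take up electron density while the migrating carbon is partly detached. The forecaster judged that the shift should still be a hard one, since the migrating carbon would have to cross the alkene while the small ring is built, with no charge or catalyst to help. A high barrier was therefore expected. The forecaster pictured the product as lying above the reactant in energy, and it reasoned that the transition state should therefore look like the product. The old bond to C3 was expected to be stretched already, and the new bond to C3 was expected to be the longer of the two.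

Now the calculated saddle point, whose reacting atoms form a ring of four atoms. I start with the breaking bond, which in the optimised structures goes from C6-C3 measuring 1.54 Å at the reactant end of the path to C6-C3 measuring 2.06 Å at the transition state. On that distance, the forecast of 2.05 Å for C6-C3 is 0.01 Å shorter than the calculated value and counts as a hit. The forming bond to the migrating carbon comes out as C3-C7 measuring 1.83 Å, against C3-C7 measuring 1.52 Å at the product end of the path. The blind forecast of 2.20 Å for C3-C7 at the transition state is 0.37 Å longer than the calculated value. For the ring closure, the saddle point has C6-C8 measuring 1.94 Å.

For the energies a convention is needed: unless something else is named, an energy here is an electronic energy at B3LYP-D3(BJ)/def2-SVP in the gas phase, and a barrier is counted from the minimum at the reactant end of the path. Single points at the other functionals give a barrier of 74.9 kcal/mol in electronic energy above the minimum at the reactant end of the path at M06-2X/def2-TZVP//B3LYP-D3(BJ)/def2-SVP in the gas phase and a barrier of 76.4 kcal/mol in electronic energy above the minimum at the reactant end of the path at ωB97M-V/def2-TZVP//B3LYP-D3(BJ)/def2-SVP in the gas phase. The climb at the geometry level is a barrier of 75.9 kcal/mol in electronic energy above the minimum at the reactant end of the path at B3LYP-D3(BJ)/def2-SVP in the gas phase. For the height of the step, the blind forecast of 48.0 kcal/mol for the barrier in electronic energy above the minimum at the reactant end of the path at B3LYP-D3(BJ)/def2-SVP in the gas phase lies 27.9 kcal/mol under the calculated value.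

Next question: how far have the bonds come at the top? A note on definitions: charges are IAO charges and bond orders are Wiberg bond orders in the IAO basis. Bond by bond, C6-C3 stands at 53% of its change in bond order at the transition state, and C3-C7 stands at 55% of its change in bond order. For the closing ring bond, C6-C8 stands at 27% of its change in bond order. Over all three, on average the three forming and breaking bonds stand at 45% of their change in bond order. Regarding where the saddle point sits on the path, the blind forecast that the transition state would be late does not hold: this is a central transition state.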